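Notes to self on this sulfine step. The forecaster saw the drawn structures, the bonds that change, the level, the medium and what was asked. It saw no number from the calculation: no energy, no length, no bond order.

The step as drawn: `Clc1cccc(/[CH:5]=[S+:2]/[O-:9])c1.CS[CH:4]=[CH2:6]>>CS[C@H:4]1[O:9][S:2][C@H:5](c2cccc(Cl)c2)[CH2:6]1`. As drawn, from left to right, this step is a 1,3-dipolar cycloaddition of a sulfine (a thiocarbonyl oxide) to an alkene. Partner A is `[O-:9]/[S+:2]=[CH:5]/c1cccc(Cl)c1`, which bears S2, C5 and O9, and partner B is `[CH2:6]=[CH:4]SC`, which bears C4 and C6.

Reading partner A along its chain: C5 carries a hydrogen and an aryl ring with a chlorine in the meta position, C5 is double-bonded to S2, S2 has a formal plus charge, and O9 on S2 has a formal minus charge. Partner B is a terminal alkene: C6 is the methylene end, and C4 carries the methylthio group. Two bonds form, C5-C6 and O9-C4. In the drawn product C5, S2, O9, C4 and C6 make a five-membered ring, with the aryl ring on C5 and the methylthio group on C4. In the drawing, C5-S2 and C6-C4 each drop to a single bond.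

The forecaster judged partner B to be electron rich, with C6 as its nucleophilic end. It reasoned that the lone pair of the methylthio group would stabilize positive character at C4. The forecaster thought C5 would be the electrophilic end of the dipole. The forecaster argued that the chlorophenyl group would make C5 still more electrophilic. C6 attacking C5 should then be the main interaction. The forecaster expected C5-C6 to be the shorter of the two forming bonds at the transition state, with O9-C4 trailing. The negatively charged oxygen should close onto C4 once that carbon had become positively polarized. The forecaster reasoned that matched polarity and soft, polarizable centres would keep the barrier from being high. The forecaster concluded that the transition state would be central, between early and late.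

Now the saddle point itself. The optimised structure has a single imaginary frequency of 408i cm-1. Take the carbon-carbon contact: the calculation puts C5-C6 at 2.05 Å at the transition state. The forecast of 2.15 Å for C5-C6 came out 0.10 Å too long, which counts as a hit. On the oxygen side the structure shows O9-C4 at 2.41 Å, and the forecast of 2.55 Å for O9-C4 came out 0.14 Å too long, which counts as a hit. Once the ring has closed, the computed structure has C5-C6 at 1.54 Å at the product end of the path and O9-C4 at 1.41 Å.

How far have the bonds come at the saddle point? Bond orders are Wiberg bond orders in the IAO basis and charges are IAO charges, at B3LYP-D3(BJ)/def2-SVP. The forming bonds stand at a C5-C6 bond order of 0.47 at the transition state and an O9-C4 bond order of 0.22. C5-C6 has covered 48% of the way to its product bond order, and O9-C4 has covered 22% of the way to its product bond order. On average the two forming bonds stand at 35% of their change in bond order. The blind forecast that the transition state would be central does not hold: the transition state is early.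

Which bond moves first along the path? Along the path C5-C6 changes before O9-C4. And inside the partners? The same structure has a C5-S2 bond order of 1.21 at the transition state, a C6-C4 bond order of 1.45 and an O9-S2 bond order of 1.13. How much charge has crossed between the two? Partner A has taken up 0.20 e of charge at the transition state, and partner B has given up 0.20 e of charge at the transition state.

What remains is the cost of reaching this structure. The level is PBE0-D3(BJ)/def2-TZVP//B3LYP-D3(BJ)/def2-SVP in the gas phase and the energies are given in free energy (low modes after Grimme, 1 M), unless something else is named; a barrier is counted from the complex of the two partners. The path computed for this step runs through the exo saddle point. The electronic distortion energy of partner A at B3LYP-D3(BJ)/def2-SVP in the gas phase, 13.1 kcal/mol, is larger than that of partner B, 7.1 kcal/mol. Against that distortion stands an electronic interaction energy of -18.6 kcal/mol between the two distorted partners at the transition state at B3LYP-D3(BJ)/def2-SVP in the gas phase. Over the whole step the calculation has a reaction energy in free energy (low modes after Grimme, 1 M) between the minima at the two ends of the path at PBE0-D3(BJ)/def2-TZVP//B3LYP-D3(BJ)/def2-SVP in the gas phase that comes to -22.8 kcal/mol. Last comes the climb itself. Keeping the structures of the saddle point and of the minima on both sides as B3LYP-D3(BJ)/def2-SVP gave them, the barrier in free energy (low modes after Grimme, 1 M) above the complex of the two partners in the gas phase is 15.6 kcal/mol at B3LYP-D3(BJ)/def2-SVP, 17.4 kcal/mol at B3LYP/6-31G(d), 14.3 kcal/mol at B3LYP-D3(BJ)/6-31G(d), 18.3 kcal/mol at ωB97X-D/def2-SVP and 17.0 kcal/mol at PBE0-D3(BJ)/def2-TZVP. The blind forecast of 23.0 kcal/mol for the barrier in free energy (low modes after Grimme, 1 M) above the complex of the two partners at PBE0-D3(BJ)/def2-TZVP//B3LYP-D3(BJ)/def2-SVP in the gas phase came out 6.0 kcal/mol too high.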